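In `C/[N:8]=[C:7](\C)[O:2][c:5]1ccccc1F>>C[N:8]([C:7](C)=[O:2])[c:5]1ccccc1F`, C5-N8 forms. In the same step, C5-O2 breaks. The step drawn here, read from left to right, is a Chapman rearrangement. The reactant `C/[N:8]=[C:7](\C)[O:2][c:5]1ccccc1F` is an aryl imidate. The carbon C7 carries three substituents: a methyl group, N8 through a double bond, and O2 through a single bond. N8 bears one methyl group beside its link to C7, and O2 joins C7 to C5, a carbon of a benzene ring. As drawn, the methyl group on N8 and the methyl group on C7 stand on one side of the double bond, and O2 stands on the opposite side. The ring has one other substituent, a fluorine atom, on a carbon next to C5, and its remaining four carbons each bear hydrogen. The reacting atoms are connected as a chain of four: N8 to C7, C7 to O2, and O2 to C5. C5 and N8, the partners of the new bond, are the two ends of this chain. Both methyl groups and the fluorine atom keep their places on C7, N8 and the ring, and the two sides of the step are isomers. As C5 passes from O2 to N8, O2-C7 rises to a double bond and C7-N8 drops to a single bond. The product `C[C:7](=[O:2])[N:8](C)[c:5]1ccccc1F` is a tertiary amide: C7 now bears a double bond to O2, and N8 bears three single bonds, to C7, to its methyl group and to C5. Counted from the reactant at its lowest located minimum: electronic energies, gas phase, geometries from B3LYP-D3(BJ)/def2-SVP throughout. This step's barrier reads 44.1 kcal/mol at M06-2X/def2-TZVP and 41.2 kcal/mol at ωB97M-V/def2-TZVP, a move by -2.9 kcal/mol. Of its class 102 steps are computed alike: for them that move has a median of -3.0 kcal/mol, and eight of ten lie between -3.7 kcal/mol and -2.7 kcal/mol: this step lies inside that span. A next step of this class computed alike: its barrier at M06-2X/def2-TZVP plus the class's median, give or take 0.7 kcal/mol, is what to expect at ωB97M-V/def2-TZVP: it held in eight of ten or more of these steps. For this step the sum is 41.1 kcal/mol and the barrier at ωB97M-V/def2-TZVP 41.2 kcal/mol: 0.1 kcal/mol apart, within the allowance.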